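In `c1ccc([N+:3](=[CH2:8])[O-:9])cc1.C/[CH:1]=[CH:2]/C=O>>C[C@H:1]1[O:9][N:3](c2ccccc2)[CH2:8][C@@H:2]1C=O`, the bonds change in a ring of five reacting atoms at the saddle point: C8, N3 and O9 come from `C=[N+]([O-])c1ccccc1`, C1 and C2 from `C/C=C/C=O`. The step drawn here, read from left to right, is a 1,3-dipolar cycloaddition of a nitrone to an alkene.

Read from the drawing, two bonds form, C8-C2 and O9-C1. C8-N3 drops to a single bond. C2-C1 drops to a single bond. C2 carries the formyl group, C1 the methyl group and N3 the phenyl group on both sides of the arrow.

What has to be known before any barrier is quoted? To begin with, where the structures come from. The saddle point and the minima on both sides were optimised at B3LYP-D3(BJ)/def2-SVP, and each other level named below is a single point on those geometries. The level is B3LYP-D3(BJ)/def2-SVP in the gas phase, the energies are given in electronic energy and a barrier is counted from the separated molecules, unless something else is named. The transition state computed for this step is the exo one.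

How high does the saddle point stand at the level of its own geometry? The calculation has a 2.2 kcal/mol barrier in electronic energy above the separated molecules at B3LYP-D3(BJ)/def2-SVP in the gas phase. A sceptic's next question concerns the same saddle point. The first single point brings a 7.9 kcal/mol barrier in electronic energy above the separated molecules at M06-2X/def2-TZVP//B3LYP-D3(BJ)/def2-SVP in the gas phase. And the second? It brings a 0.9 kcal/mol barrier in electronic energy above the separated molecules at PBE0-D3(BJ)/def2-SVP//B3LYP-D3(BJ)/def2-SVP in the gas phase. Does the starting point of the count matter at this second single point? Here the same saddle point carries an 11.3 kcal/mol barrier in electronic energy above the complex of the two partners at PBE0-D3(BJ)/def2-SVP//B3LYP-D3(BJ)/def2-SVP in the gas phase. The depth of the complex is no sharp number here: in a double-zeta basis close partners borrow each other's basis functions, and that lowers both the complex and the transition state by a few kcal/mol against the separated molecules.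

What do these levels say of the two ends of the step? For the level of the geometry, the calculation arrives at a -32.6 kcal/mol reaction energy in electronic energy between the separate, relaxed molecules of the two sides at B3LYP-D3(BJ)/def2-SVP in the gas phase. The first single point carries a -34.3 kcal/mol reaction energy in electronic energy between the separate, relaxed molecules of the two sides at M06-2X/def2-TZVP//B3LYP-D3(BJ)/def2-SVP in the gas phase. The second carries a -40.5 kcal/mol reaction energy in electronic energy between the separate, relaxed molecules of the two sides at PBE0-D3(BJ)/def2-SVP//B3LYP-D3(BJ)/def2-SVP in the gas phase.

How far, then, does each single point stand from the barrier at the level of the geometry? In electronic energy in the gas phase, the change from B3LYP-D3(BJ)/def2-SVP to M06-2X/def2-TZVP//B3LYP-D3(BJ)/def2-SVP raises the barrier, counted from the separated molecules, by 5.7 kcal/mol. For the second single point, in electronic energy in the gas phase, the change from B3LYP-D3(BJ)/def2-SVP to PBE0-D3(BJ)/def2-SVP//B3LYP-D3(BJ)/def2-SVP lowers the barrier, counted from the separated molecules, by 1.3 kcal/mol.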